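The case treated here is a single step, `[H]/N=[C:9](/N)[C:5](=C)/[C:7](C)=[N:6]/N>>[H]/N=[C:9](/N)[N:6](N)[C:7](C)=[C:5]=C`, and the drawn structures already say a good deal about it. In the reactant `[H]/N=[C:9](/N)[C:5](=C)/[C:7](C)=[N:6]/N`, C9 is the carbon of an amidine group: it carries an imino nitrogen with its hydrogen, an amino group, and a single bond to C5. C5 in turn bears a terminal methylene group through a double bond and is joined to C7. C7 carries a methyl group and is doubly bonded to N6, and N6 bears an amino group, so that C7 and N6 make up a hydrazone unit. In the product `[H]/N=[C:9](/N)[N:6](N)[C:7](C)=[C:5]=C` the amidine carbon stands on N6, and C5 is the middle carbon of an allene whose ends are C7 and the methylene carbon.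

Reading one structure against the other gives the bond changes. C9-N6 forms. C9-C5 breaks. C7-C5 rises to a double bond, and C7-N6 drops to a single bond. The amidine group thus moves from one end of the chain C5, C7, N6 to the other end, and the reacting atoms C9, C5, C7 and N6 form a ring of four atoms at the transition state.

What the drawings leave open can be put as questions. Where on the path does the transition state lie? How far have C9-N6 and C9-C5 each come there? Do the bonds change in one stage or in several? How high is the barrier for a shift through so small a ring?

Two conventions are needed for what follows. On the descriptors, the charges are IAO charges and the bond orders are of Wiberg's kind, in the IAO basis. On the energies, what follows is electronic energy at B3LYP-D3(BJ)/def2-SVP in the gas phase wherever nothing else is named, with each barrier counted from the minimum at the reactant end of the path.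

As to the course of the bond changes, along the path the bonds change in one stage. As to the saddle point, the transition state comes at 50% of the stretch of the path in which the bonds change, and judged by how far the bond changes have come, the transition state is central. The thing to look at in the molecule there is C9, which is held between the carbon it leaves and the nitrogen it goes to: at 50% of the stretch of the path in which the bonds change the electronic energy at B3LYP-D3(BJ)/def2-SVP in the gas phase is 69.9 kcal/mol above the minimum at the reactant end of the path, with C9-N6 at 1.57 Å (bond order 0.73), C9-C5 at 1.97 Å (0.49). For the two bonds to C9 set side by side, at the transition state, C9-C5 is less advanced than C9-N6.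

This point is the top of the profile. The climb comes out as a barrier of 69.9 kcal/mol in electronic energy above the minimum at the reactant end of the path at B3LYP-D3(BJ)/def2-SVP in the gas phase. A single-point evaluation on the same geometries yields a barrier of 70.3 kcal/mol in electronic energy above the minimum at the reactant end of the path at ωB97M-V/def2-TZVP//B3LYP-D3(BJ)/def2-SVP in the gas phase.

Beyond the saddle point, what remains to be looked at is the separation of C9 from C5 and the state of the bond between C9 and N6 where the bond changes end. In the calculation, at 100% of the stretch of the path in which the bonds change the electronic energy at B3LYP-D3(BJ)/def2-SVP in the gas phase is 35.1 kcal/mol above the minimum at the reactant end of the path, with C9-N6 at 1.44 Å (bond order 0.95), C9-C5 at 2.74 Å (0.01).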